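On seeing `C[n:8]1[n:1][n:4][c:7](C2CCC2)[n:9]1>>C[N-:8][N+:9]#[C:7]C1CCC1.[N:1]#[N:4]`, the first thought would be that the five-membered ring should split into dinitrogen and a nitrile imine in one motion. As drawn, from left to right, this step is a loss of dinitrogen from a 2,5-disubstituted tetrazole to a nitrile imine. The ring runs N8, N1, N4, C7, N9 and back to N8. The methyl group stands on N8 and the cyclobutyl group on C7. Two ring bonds break, C7-N4 and N8-N1; N1 and N4 leave as dinitrogen, while C7, N9 and N8 stay in the other product with both groups.

How high should the barrier be? The forecaster judged both substituents to play a mild part. It reasoned that neither group would open a lower-energy pathway. It thought the barrier would come from the cost of disrupting two bonds before the triple bonds of the products were complete. The forecaster concluded that a fragmentation of this kind should need strong heating, and from that it inferred its figure for the barrier.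

And the transition state? The forecaster expected both breaking bonds to be long. It reasoned that a step uphill in enthalpy should have a transition state close to the products. It expected C7-N4 to stretch further than N8-N1, because carbon-nitrogen cleavage should be the costlier part. It argued that the nitrogen end of the ring should already be closer to the geometry of dinitrogen. From all this the forecaster concluded that the transition state would be late.

What does the calculation find at the top of the path? The optimised saddle point carries a single imaginary frequency of 432i cm-1, and the path runs in one stage. Of the stretching of the two breaking bonds in the imaginary mode, C7-N4 makes up 82%.

How far apart do C7 and N4 move? The computed path shows a C7-N4 distance of 1.36 Å at the reactant end of the path and then a C7-N4 distance of 1.82 Å at the transition state. The forecast of 2.05 Å for C7-N4 is 0.23 Å longer than the calculated value.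

And N8 and N1? Here the calculation has an N8-N1 distance of 1.33 Å at the reactant end of the path and then an N8-N1 distance of 2.13 Å at the transition state. The forecast of 1.85 Å for N8-N1 is 0.28 Å shorter than the calculated value. The guess that C7-N4 would stretch further than N8-N1 does not hold: N8-N1 is the more stretched bond at the transition state.

Next come the electrons in these bonds. The bond orders are of Wiberg's kind, in the IAO basis and the charges are IAO charges, at B3LYP-D3(BJ)/def2-SVP. The breaking pair comes out with a bond order of 0.51 for C7-N4 at the transition state and a bond order of 0.35 for N8-N1. The same structure carries a bond order of 1.90 for C7-N9 and a bond order of 2.50 for N1-N4. How far have the breaking bonds come? C7-N4 has covered 63% of the way to its product bond order, and N8-N1 has covered 73% of the way to its product bond order. The two breaking bonds have made 68% of their change in bond order on average. The blind forecast that the transition state would be late holds: this is a late transition state.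

What of N8, which bears a formal negative charge in the drawn product? The charge passes from 0.14 e on N8 at the reactant end of the path to -0.18 e on N8 at the transition state.

What does the step cost in energy? The level is ωB97M-V/def2-TZVP//B3LYP-D3(BJ)/def2-SVP in the gas phase and the energies are given in enthalpy, unless something else is named; a barrier is counted from the reactant at its lowest located minimum. For the whole step the calculation finds a reaction energy of 24.8 kcal/mol in enthalpy between the separate, relaxed molecules of the two sides at ωB97M-V/def2-TZVP//B3LYP-D3(BJ)/def2-SVP in the gas phase.

How high is the barrier on the way there? With the saddle point and the minima on both sides kept as optimised at B3LYP-D3(BJ)/def2-SVP, the barrier in enthalpy above the reactant at its lowest located minimum in the gas phase comes to 40.9 kcal/mol at B3LYP-D3(BJ)/def2-SVP, 48.8 kcal/mol at M06-2X/6-31G(d), 47.1 kcal/mol at PBE0-D3(BJ)/def2-TZVP, 51.7 kcal/mol at ωB97X-D/def2-SVP and 47.7 kcal/mol at ωB97M-V/def2-TZVP. The blind forecast of 43.0 kcal/mol for the barrier in enthalpy above the reactant at its lowest located minimum at ωB97M-V/def2-TZVP//B3LYP-D3(BJ)/def2-SVP in the gas phase lies 4.7 kcal/mol under the calculated value.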